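We start with the neighbours of the moving ring: an acetyl group on its nitrogen, and a pair of amide arms on a single ring carbon. We put the whole molecule on the board.

`c1c2c(c(C3CCCCC3)c(n2C)-c2ncccc2)ccc1C([NH:9][C@@:10]1([CH2:6][CH2:4][CH2:1][N:3]([C:5](=O)[CH3:8])[CH2:2]1)[C:7](Nc1ccc(cc1)/C=C/C(O)=O)=O)=O`

Now we read it from the inside out. The six-membered ring runs C1-C4-C6-C10-C2-N3, and a last bond joins N3 back to C1. The motion is a piperidine ring moving out of its chair. The acetyl carbonyl carbon C5 sits on N3 and carries the methyl C8, while C10 is a quaternary centre bonded to C6, C2, N9 and C7. The coordinates and energies rest on a neural network potential named OrbMol v2. From N9 the arm continues through a carbonyl to the benzene ring of an indole, and that indole bears a methyl on its nitrogen, a pyridine ring and a cyclohexyl ring. From C7, a carbonyl carbon, the other arm passes through an amide nitrogen to a benzene ring with a propenoic acid tail.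

The drawing leaves questions for us to write down. Which arm on C10 stands axial in the chair? Is this chair the lower of the pair? What shape does the ring reach? How does its pucker change along the way? Does the acetyl amide stay in plane at the top?

In the chair, N9 on C10 is axial and C7 on C10 is equatorial. Whether this chair is the lower of the two was not computed. A chair stands at the start and a twist-boat at the end. The total pucker of the ring goes from 0.57 Å in the chair to 0.60 Å at the top and to 0.77 Å in the twist-boat. The departure from flat about C5-N3 measures about 0° at the top.

We turn now to the energy column on the board. The measure is gas-phase electronic energy, from the starting form. The ring pays a climb of 8.4 kcal/mol to the saddle point. The barrier is that of a single starting conformer. Past the saddle point we follow the ring on to its new form, and the end lies 4.1 kcal/mol above the start. We write beside it 4.3 kcal/mol for the reverse step. We add a note on the method at the edge of the board. The potential mimics ωB97M-V/def2-TZVPD. We cap the marker here and draw a line under our arrow. The step ends before the inverted chair, which was not computed.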